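`[CH2:7]=[CH:8][CH2:3][CH2:5][CH:2]=[CH2:4]`

The ring in which the bonds change is the ring of six reacting atoms at the transition state, in the boat shape, and it runs C7, C8, C3, C5, C2, C4 in the reaction `[CH2:7]=[CH:8][CH2:3][CH2:5][CH:2]=[CH2:4]>>[CH2:7]([CH:8]=[CH2:3])[CH2:4][CH:2]=[CH2:5]`. Read from the left, the reactant is an open chain of six carbon atoms. C7 is a methylene end, double-bonded to C8, which bears one hydrogen. C3 and C5 are the two methylene carbons at the middle of the chain, joined by a single bond. C2 bears one hydrogen and is double-bonded to C4, the other methylene end. The two chain ends, C7 and C4, share no bond in the reactant. In the product as drawn, the chain runs C3, C8, C7, C4, C2, C5, so C3 and C5 are now the ends and C7 and C4 stand at the middle. Every carbon keeps its hydrogens, and only the carbon-carbon bonds are rearranged. C7-C4 forms and joins the two ends of the reactant. C3-C5 breaks and parts the two inner carbons of the reactant. Within the unit of C7, C8 and C3, C8-C3 rises to a double bond and C7-C8 drops to a single bond. Within the unit of C4, C2 and C5, C5-C2 rises to a double bond and C2-C4 drops to a single bond. Counted along the chain, both structures hold two double bonds and three single bonds, and without labels they are one and the same molecule. How high is the saddle point of this exchange of bonds? Each number in a solvent rests on single points at the gas-phase geometries, in electronic energy at B3LYP-D3(BJ)/def2-SVP, and is set against the gas phase; the barrier is counted from the minimum at the reactant end of the path; up to 0.5 kcal/mol counts as about the same. The calculation gives a barrier of 40.2 kcal/mol in the gas phase. For acetonitrile, the conductor-like model lowers the barrier by 0.1 kcal/mol; SMD lowers it by 0.2 kcal/mol: both count as about the same as in the gas phase. For toluene, the conductor-like model leaves the barrier unchanged to the tenth of a kcal/mol; SMD raises it by 0.1 kcal/mol: both count as about the same as in the gas phase. Acetonitrile and toluene leave the barrier about where the other does, 0.1 kcal/mol apart, both in the conductor-like model. By charge is meant the IAO charge. The labelled atoms are the chain carbons C7, C8, C3, C5, C2 and C4 as drawn, and at them C7-C4 forms, C3-C5 breaks, C8-C3 rises to a double bond, C5-C2 rises to a double bond, C7-C8 drops to a single bond and C2-C4 drops to a single bond. At the transition state the labelled atoms bear about as much charge, signs aside, as at the reactant end of the path. Take 100 steps computed alike whose labelled atoms bear about as much charge, signs aside, at the transition state: acetonitrile in the conductor-like model lowers the barrier in 48 of them, leaves it about the same in 35 and raises it in 17; this step is among the 35 with about the same barrier; in SMD acetonitrile leaves this step's barrier about the same.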